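Read as drawn, the step starts from one open chain that holds every reacting carbon: `c1cc([C:6](COC/[CH:8]=[CH:7]/[CH:9]=[CH2:4])=[CH2:1])co1>>c1cc([C@@:6]23COC[C@H:8]2[CH:7]=[CH:9][CH2:4][CH2:1]3)co1`. C6 carries a furan ring and is doubly bonded to C1, a methylene end. C6 also carries a methylene group, and from there a tether runs through an ether oxygen and another methylene group to C8. At C8 a run of four carbons begins, C8, C7, C9 and C4, with alternating double and single bonds, and it ends in a second methylene end at C4. The two sides of the arrow show which bonds must change. C4-C1 forms and C8-C6 forms. C9-C7 rises to a double bond, whereas C4-C9 drops to a single bond, C7-C8 drops to a single bond and C1-C6 drops to a single bond. The product holds a six-membered carbocycle fused to a five-membered ring that contains the oxygen, and the furan ring stays on C6.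

As drawn, from left to right, this step is an intramolecular Diels-Alder reaction.

The saddle point and the minima on both sides were optimised at B3LYP-D3(BJ)/def2-SVP, and the ring fusion at that saddle point is trans. The other two levels discussed here are single points on those geometries. What is open is plain enough: how high does the barrier stand, what is the reaction energy, and how far do the two numbers differ from level to level for this one saddle point?

Barriers are counted from the reactant at its lowest located minimum; unless something else is named they are given in electronic energy, in the gas phase, at B3LYP-D3(BJ)/def2-SVP. For the barrier, the calculation gives a 20.7 kcal/mol barrier in electronic energy above the reactant at its lowest located minimum at B3LYP-D3(BJ)/def2-SVP in the gas phase. The step as a whole comes with a reaction energy of -25.4 kcal/mol in electronic energy between the separate, relaxed molecules of the two sides at B3LYP-D3(BJ)/def2-SVP in the gas phase.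

Now the first of the two single-point levels, ωB97M-V/def2-TZVP. The saddle point here lies at a 25.6 kcal/mol barrier in electronic energy above the reactant at its lowest located minimum at ωB97M-V/def2-TZVP//B3LYP-D3(BJ)/def2-SVP in the gas phase. Product and reactant are separated by a reaction energy of -30.5 kcal/mol in electronic energy between the separate, relaxed molecules of the two sides at ωB97M-V/def2-TZVP//B3LYP-D3(BJ)/def2-SVP in the gas phase. Set against B3LYP-D3(BJ)/def2-SVP, ωB97M-V/def2-TZVP//B3LYP-D3(BJ)/def2-SVP raises the barrier, counted from the reactant at its lowest located minimum, by 5.0 kcal/mol, both in electronic energy in the gas phase.

The remaining level is ωB97X-D/def2-TZVP. Its single points yield a 27.3 kcal/mol barrier in electronic energy above the reactant at its lowest located minimum at ωB97X-D/def2-TZVP//B3LYP-D3(BJ)/def2-SVP in the gas phase. For the two sides of the step they yield a reaction energy of -29.1 kcal/mol in electronic energy between the separate, relaxed molecules of the two sides at ωB97X-D/def2-TZVP//B3LYP-D3(BJ)/def2-SVP in the gas phase. Set against B3LYP-D3(BJ)/def2-SVP, ωB97X-D/def2-TZVP//B3LYP-D3(BJ)/def2-SVP raises the barrier, counted from the reactant at its lowest located minimum, by 6.6 kcal/mol, both in electronic energy in the gas phase.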